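Student: What exactly changes between the two sides of this step, atom by atom?

Tutor: Look first at what sits on the reacting atoms in the drawing: `C[S@:1]([CH2:5][C:8](C(F)(F)F)=[CH2:2])=[O:6]>>C[S:1][O:6][CH2:2][C:8](C(F)(F)F)=[CH2:5]`. The step drawn here, read from left to right, is a [2,3]-sigmatropic rearrangement of an allylic sulfoxide or selenoxide (the Mislow-Evans type). On the left stands the sulfoxide. Its sulfur, S1, carries a methyl group, a double bond to the oxygen O6 and a single bond to the methylene carbon C5, and S1 is drawn with a defined configuration. C5 is bonded to C8, the centre of a three-carbon unit; C8 bears a trifluoromethyl group and a double bond to the methylene end C2. On the right stands an isomer of that molecule, an open chain in which S1 is bonded to O6, O6 to C2, and C2 to C8. S1 has two single bonds on this side and is drawn with no configuration, and C5 is now the methylene end, joined to C8 by the double bond. The new bond is C2-O6, and C5-S1 is lost. C8-C5 rises to a double bond, C2-C8 drops to a single bond, and S1-O6 drops to a single bond. All energies are electronic energies in the gas phase; both levels are run on one set of geometries, from B3LYP-D3(BJ)/def2-SVP; a reaction energy is the difference between the reactant and the product, each at its lowest located minimum. This step's reaction energy reads 0.5 kcal/mol at M06-2X/def2-TZVP and 2.4 kcal/mol at ωB97M-V/def2-TZVP; the shift is +1.9 kcal/mol. Within the class, over 139 counted steps, the shift has a median of +1.4 kcal/mol, eight of ten from 0.0 kcal/mol to +2.2 kcal/mol; this step, one of those counted, lies inside that span. For a further step of this class, the class's rule gives its reaction energy at ωB97M-V/def2-TZVP as the one at M06-2X/def2-TZVP plus 1.4 kcal/mol, usually to within 1.4 kcal/mol, that span's farthest reach from its median; such a margin covers the move from one level to the other and says nothing of the error left at the second. This step by the rule: 0.5 kcal/mol plus 1.4 kcal/mol comes to 1.9 kcal/mol, where ωB97M-V/def2-TZVP gives 2.4 kcal/mol; the difference, 0.5 kcal/mol, is inside the margin.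

How often such an estimate holds was counted on some computed cases of the class; for further cases it may hold less often.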